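In the ring of `[cH:3]1[cH:6][n:10][n:9][cH:4][n:2]1`, three of the six atoms are nitrogen, and each carbon carries one hydrogen. C4 stands between N9 and N2, while C6 has N10 on one side and C3 on the other. In `C[CH:11]=[CH2:1]`, the methyl group sits on C11 and C1 is a methylene end.

What do these two molecules make? The step as drawn is `[cH:3]1[cH:6][n:10][n:9][cH:4][n:2]1.C[CH:11]=[CH2:1]>>C[C@@H:11]1[C@@H:4]2[N:9]=[N:10][C@@H:6]([CH:3]=[N:2]2)[CH2:1]1`.

As drawn, from left to right, this step is a Diels-Alder reaction of an azine with an alkene.

Which bonds must change? Two bonds form, C6-C1 and C4-C11. C1-C11 drops to a single bond. N10-N9 and C3-N2 each rise to a double bond.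

What would one expect from the structures alone? The forecaster reasoned that the nitrogen-rich ring would be the electron-poor partner and that the alkene would be the electron-rich one. It thought that the ring carbon flanked by two nitrogens would be the most electrophilic site. The methyl group was expected to help the orbital match. The forecaster argued that bonding the substituted end to C4 would cost some charge matching. It judged the alkene unactivated and the ring only modestly electron-poor, and it based its barrier forecast on that.

For the energy of the whole step, the forecaster reasoned that the ring would give up its ring stabilization. It thought that two sigma bonds in place of two pi bonds would more than repay this. The adduct was expected to lie clearly below the separated molecules, though not dramatically so.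

How high does the saddle point stand? Energies are given in electronic energy at ωB97M-V/def2-TZVP//B3LYP-D3(BJ)/def2-SVP in the gas phase, unless something else is named, and a barrier is counted from the separated molecules. The calculation finds a barrier of 19.7 kcal/mol in electronic energy above the separated molecules at ωB97M-V/def2-TZVP//B3LYP-D3(BJ)/def2-SVP in the gas phase. The blind forecast of 27.0 kcal/mol for the barrier in electronic energy above the separated molecules at ωB97M-V/def2-TZVP//B3LYP-D3(BJ)/def2-SVP in the gas phase came out 7.3 kcal/mol too high.

What happens to that climb as the kind of energy changes? With the vibrational zero point included, the saddle point has a barrier of 21.7 kcal/mol in electronic energy with zero-point energy above the separated molecules at ωB97M-V/def2-TZVP//B3LYP-D3(BJ)/def2-SVP in the gas phase. The next kind brings a barrier of 20.7 kcal/mol in enthalpy above the separated molecules at ωB97M-V/def2-TZVP//B3LYP-D3(BJ)/def2-SVP in the gas phase. Free energy then gives a barrier of 34.7 kcal/mol in free energy (harmonic, 1 atm) above the separated molecules at ωB97M-V/def2-TZVP//B3LYP-D3(BJ)/def2-SVP in the gas phase. Treating the low modes differently gives a barrier of 34.8 kcal/mol in free energy (low modes after Grimme, 1 atm) above the separated molecules at ωB97M-V/def2-TZVP//B3LYP-D3(BJ)/def2-SVP in the gas phase.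

What does the standard state do? A standard state names the reference to which a free energy refers, and for a dissolved species that reference is a fixed molar concentration instead of a gas pressure. On this reference, the harmonic treatment gives a barrier of 32.8 kcal/mol in free energy (harmonic, 1 M) above the separated molecules at ωB97M-V/def2-TZVP//B3LYP-D3(BJ)/def2-SVP in the gas phase. The Grimme treatment of the low modes gives a barrier of 32.9 kcal/mol in free energy (low modes after Grimme, 1 M) above the separated molecules at ωB97M-V/def2-TZVP//B3LYP-D3(BJ)/def2-SVP in the gas phase.

Where does the step lead? The path has a reaction energy in electronic energy between the minima at the two ends of the path at B3LYP-D3(BJ)/def2-SVP in the gas phase that comes to -10.7 kcal/mol. The same path has a reaction energy in electronic energy between the minima at the two ends of the path at ωB97M-V/def2-TZVP//B3LYP-D3(BJ)/def2-SVP in the gas phase that comes to -15.6 kcal/mol. The step has a reaction energy in electronic energy between the separate, relaxed molecules of the two sides at ωB97M-V/def2-TZVP//B3LYP-D3(BJ)/def2-SVP in the gas phase that comes to -19.5 kcal/mol. The blind forecast of -19.0 kcal/mol for the reaction energy in electronic energy between the separate, relaxed molecules of the two sides at ωB97M-V/def2-TZVP//B3LYP-D3(BJ)/def2-SVP in the gas phase came out 0.5 kcal/mol too high, which counts as a hit.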